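`Cl[C:8]([CH:9]=[CH2:3])=[CH2:2].CC[C:5](C)=[S:1]`

C3-C5 and C2-S1 are the two bonds that have to form in `Cl[C:8]([CH:9]=[CH2:3])=[CH2:2].CC[C:5](C)=[S:1]>>CC[C@:5]1(C)[CH2:3][CH:9]=[C:8](Cl)[CH2:2][S:1]1`. As drawn, from left to right, this step is a hetero-Diels-Alder reaction of a diene with a thiocarbonyl compound. On the left stand two molecules. The diene `Cl[C:8]([CH:9]=[CH2:3])=[CH2:2]` is a chain of four carbons, running C2, C8, C9, C3, with a double bond at each end of the chain; C2 and C3 are its terminal methylene carbons. A chlorine atom sits on the inner carbon C8, and the other inner carbon, C9, carries one hydrogen. The thiocarbonyl compound `CC[C:5](C)=[S:1]` has its double bond between C5 and S1, and C5 carries a methyl group and an ethyl group. On the right stands one molecule, `CC[C@:5]1(C)[CH2:3][CH:9]=[C:8](Cl)[CH2:2][S:1]1`, a six-membered ring of five carbons and one sulfur. No pair of bonded atoms comes apart in the drawing. C5-S1 drops to a single bond, C3-C9 drops to a single bond, C8-C2 drops to a single bond, and C9-C8 rises to a double bond. The chlorine-bearing C8 stands next to the diene end that takes the sulfur, so in the ring it lies two bonds from S1. C5 is now a stereocentre, drawn in one configuration. Throughout this class two molecules become one; for both reaction energies the reactant side's energy is taken off the product side's: a difference between the separate, relaxed molecules of the two sides; geometries, harmonic frequencies and energies are all computed at B3LYP-D3(BJ)/def2-SVP in the gas phase. This step's reaction energy: -39.2 kcal/mol in electronic energy, -34.8 kcal/mol with zero-point energy; the correction is +4.4 kcal/mol. The correction is a change in zero-point energy, the energy that every vibration keeps even at absolute zero: two molecules end as one, so free motion has turned into further vibrations, and the product side holds more zero-point energy. Leaving the class aside and counting all 30,156 computed steps in which two molecules become one, none larger than 28 non-hydrogen atoms, the median of the corrections is +4.5 kcal/mol and four in five fall between +3.4 kcal/mol and +5.6 kcal/mol; for a step whose class is not counted, that gives the rule by the count of molecules: electronic reaction energy plus 4.5 kcal/mol, margin 1.1 kcal/mol. That margin comes from the classes counted, most of them cycloadditions, and holds less often outside them. For the 160 steps counted in this class alone the correction has a median of +3.9 kcal/mol and spans +3.1 kcal/mol to +4.7 kcal/mol in four cases of five; this step's own correction lies inside that range. With the class known, add 3.9 kcal/mol to a further step's electronic reaction energy to get the one with zero-point energy, with a margin of 0.8 kcal/mol, and at least four in five of the counted corrections lie that near the median; the margins told here describe the correction's spread, not the reaction energy's accuracy. On this step, by the count of molecules alone, -39.2 kcal/mol plus 4.5 kcal/mol gives -34.7 kcal/mol, which lies 0.1 kcal/mol from the computed -34.8 kcal/mol: inside the count's margin of 1.1 kcal/mol. By the class's median, -39.2 kcal/mol plus 3.9 kcal/mol, the estimate for this step is -35.3 kcal/mol: a gap of 0.5 kcal/mol to the computed -34.8 kcal/mol, inside the class's margin of 0.8 kcal/mol; of the two the rule by the count of molecules lands nearer.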